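The question: how high is the barrier of this step, and from where and at which level is that height counted?

The step as drawn is `O=C1CC[N+:3](=[CH2:1])[N-:6]1.CC(=O)O[CH:9]=[CH2:7]>>CC(=O)O[C@@H:9]1[CH2:1][N:3]2CCC(=O)[N:6]2[CH2:7]1`. C1 is a methylene end double-bonded to N3, which carries the positive charge. N6 stands next to N3 in the ring, carries the negative charge and is bonded to the ring carbonyl carbon. On the alkene, C9 bears the acetoxy group and C7 is the methylene end. Two bonds form, C1-C9 and N6-C7. C1-N3 drops to a single bond, and C9-C7 drops to a single bond. The drawn product holds two fused five-membered rings. As drawn, from left to right, this step is a 1,3-dipolar cycloaddition of an azomethine imine to an alkene.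

From these structures the forecaster reasoned that the ring carbonyl would make the dipole stabilised and electron-poor. It reasoned, mistakenly, that the acetoxy donor on C9 should pair well with the electrophilic C1; that donor makes C7, not C9, the nucleophilic end of the alkene. The forecaster argued that this supposedly good pairing and a dipole constrained to be planar should hold the barrier down. It reasoned that trading two pi bonds for two sigma bonds and ending the charge separation should release much energy. It also expected the new bicyclic system and the lost stabilisation of the anion to take back part of that energy.

The convention comes first: unless the sentence names something else, read every energy as electronic energy at ωB97M-V/def2-TZVP on geometries from B3LYP-D3(BJ)/def2-SVP in the gas phase and every barrier as measured from the separated molecules. The calculation gives a barrier of 11.0 kcal/mol above the separated molecules, in electronic energy at ωB97M-V/def2-TZVP//B3LYP-D3(BJ)/def2-SVP in the gas phase for this step. The blind forecast of 17.0 kcal/mol for the barrier in electronic energy above the separated molecules at ωB97M-V/def2-TZVP//B3LYP-D3(BJ)/def2-SVP in the gas phase turned out 6.0 kcal/mol too high.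

The complex of the two partners offers another starting point, and from there the climb comes out as a barrier of 20.6 kcal/mol above the complex of the two partners, in electronic energy at ωB97M-V/def2-TZVP//B3LYP-D3(BJ)/def2-SVP in the gas phase. The gap between these two zeros can also be read on the geometries' own level. Counted from the complex of the two partners the barrier in electronic energy at B3LYP-D3(BJ)/def2-SVP in the gas phase is 12.1 kcal/mol higher than counted from the separated molecules. One caution: in a basis of this size each partner borrows the other's basis functions once the two are close, which lowers the complex and the transition state by a few kcal/mol against the separated molecules (basis-set superposition).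

The level of theory is the next thing that moves the figure, with all structures kept fixed. The barrier in electronic energy above the separated molecules in the gas phase, always with the saddle point and the minima on both sides as optimised at B3LYP-D3(BJ)/def2-SVP, comes to 6.8 kcal/mol at B3LYP-D3(BJ)/def2-SVP, 9.2 kcal/mol at M06-2X/6-311+G(d,p), 11.8 kcal/mol at M06-2X/def2-TZVP, 5.2 kcal/mol at PBE0-D3(BJ)/def2-SVP and 11.0 kcal/mol at ωB97M-V/def2-TZVP. Three shifts start from the geometry's own level. From B3LYP-D3(BJ)/def2-SVP to M06-2X/6-311+G(d,p)//B3LYP-D3(BJ)/def2-SVP the barrier, counted from the separated molecules, rises by 2.4 kcal/mol; both barriers are in electronic energy in the gas phase. Next, from B3LYP-D3(BJ)/def2-SVP to M06-2X/def2-TZVP//B3LYP-D3(BJ)/def2-SVP the barrier, counted from the separated molecules, rises by 5.0 kcal/mol; both barriers are in electronic energy in the gas phase. Finally, from B3LYP-D3(BJ)/def2-SVP to PBE0-D3(BJ)/def2-SVP//B3LYP-D3(BJ)/def2-SVP the barrier, counted from the separated molecules, falls by 1.6 kcal/mol; both barriers are in electronic energy in the gas phase.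

What remains is where the step leads. The path shows a -34.3 kcal/mol reaction energy between the minima at the two ends of the path, in electronic energy at ωB97M-V/def2-TZVP//B3LYP-D3(BJ)/def2-SVP in the gas phase. The step shows a -29.2 kcal/mol reaction energy between the minima at the two ends of the path, in electronic energy at B3LYP-D3(BJ)/def2-SVP in the gas phase. The calculation adds a -45.2 kcal/mol reaction energy between the separate, relaxed molecules of the two sides, in electronic energy at ωB97M-V/def2-TZVP//B3LYP-D3(BJ)/def2-SVP in the gas phase. The blind forecast of -36.0 kcal/mol for the reaction energy in electronic energy between the separate, relaxed molecules of the two sides at ωB97M-V/def2-TZVP//B3LYP-D3(BJ)/def2-SVP in the gas phase turned out 9.2 kcal/mol too high.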